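The groups on and next to the reacting atoms can be read off the drawing: `C[C:2]1=[CH:4]CCCC1=O.C[C:5](=[O:1])[O:10][OH:7]>>C[C@:2]12C(=O)CCC[C@H:4]1[O:7]2.C[C:5]([OH:1])=[O:10]`. The step drawn here, read from left to right, is an epoxidation of an alkene by a peracid (the Prilezhaev reaction).

The first molecule, `C[C:2]1=[CH:4]CCCC1=O`, is a six-membered carbon ring that holds one ketone group and one carbon-carbon double bond, C2-C4. C2 carries a methyl group and is bonded directly to the ketone carbon of the ring. C4 carries one hydrogen and is bonded to a methylene group of the ring. The ketone group and the three methylene groups stand on no list of changing bonds.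

The second molecule, `C[C:5](=[O:1])[O:10][OH:7]`, is peracetic acid. C5 carries a methyl group, a double bond to O1 and a single bond to O10. The peroxide bond O7-O10 joins O10 to O7, and O7 carries H7. Of the two peroxide oxygens, O10 is the one bonded to carbon and O7 the one bonded to hydrogen.

Reading across the arrow, O7-O10 breaks and O7-H7 breaks. C2-O7 forms and C4-O7 forms, and C2-C4 drops to a single bond. H7-O1 forms, C5-O1 drops to a single bond, and O10-C5 rises to a double bond.

New in the product `C[C@@:2]12[O:7][C@@H:4]1CCCC2=O` is a three-membered ring of C2, C4 and O7, fused to the six-membered ring along C2-C4. C2 now bears O7 beside its methyl group and the ketone carbon, and C4 bears O7 beside its hydrogen. The remainder of the peracid is acetic acid, `C[C:5](=[O:10])[OH:1]`, with O1 as its hydroxyl oxygen and O10 as its carbonyl oxygen.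

Counted from the separated molecules; in this class two molecules meet at the saddle point; all at B3LYP-D3(BJ)/def2-SVP, geometries and harmonic frequencies too, as ideal gases at 298.15 K and 1 atm each. The Gibbs free energy of activation is the electronic barrier plus the changes in zero-point energy and thermal enthalpy, plus the entropy term, which is minus the temperature times the change in entropy. 11.4 kcal/mol in electronic energy, 21.9 kcal/mol in free energy: a correction of +10.5 kcal/mol. The entropy term alone comes to +10.9 kcal/mol: at the saddle point two molecules move as one unit, and free motion has turned into vibration. In the 177 reactions counted for this class the median correction is +10.8 kcal/mol, four in five from +10.2 kcal/mol to +11.8 kcal/mol; here it lies inside that range. What to try on a further reaction of the class: add 10.8 kcal/mol, allow a margin of 1.0 kcal/mol; at least four cases in five stayed inside that. Here: 11.4 kcal/mol plus 10.8 kcal/mol makes 22.2 kcal/mol, against 21.9 kcal/mol computed: 0.3 kcal/mol apart, inside the margin.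

How often such an estimate holds was counted on some computed cases of the class; for further cases it may hold less often.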